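Let us stay for a while at the reactant end of the path and put the reaction on the board: `CCOC/[C:4]([CH2:9]OCC)=[O+:6]/[O-:2]>>CCOC/[C:4](=[CH:9]/OCC)[O:6][OH:2]`. On the left, C4 is where our attention belongs. It has three neighbours: a carbon of an ethoxymethyl group, which carries no label, then C9, and then O6, joined to C4 by a double bond. O6 carries the formal positive charge and is bonded in turn to O2, which carries the formal negative charge. C9 bears an ethoxy group and two hydrogens, and we will call one of these hydrogens H9.

As drawn, from left to right, this step is a 1,4-shift of a hydrogen from the syn alkyl group of a carbonyl oxide to its end oxygen.

If we walk the chain from C9 through C4 and O6 to O2, we count four atoms, and H9 has to travel from one end of that chain to the other. Comparing the two sides of the arrow, we see that H9-C9 breaks and H9-O2 forms. C9-C4 rises to a double bond, and C4-O6 drops to a single bond. On the right, O2 carries the former H9, and the formal charges are gone. C9 keeps its ethoxy group and one hydrogen, and it is now a doubly bonded carbon. On both sides of the arrow the two oxygens stay joined, and the ethyl groups stay as drawn.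

Two conventions go on the side of the board. Energies are given in electronic energy at B3LYP-D3(BJ)/def2-SVP in the gas phase, unless something else is named, and a barrier is counted from the minimum at the reactant end of the path. Also, by bond order is meant the Wiberg bond order in the IAO basis.

We look at the two bonds at H9, H9-O2 and H9-C9: at 5% of the stretch of the path in which the bonds change the electronic energy at B3LYP-D3(BJ)/def2-SVP in the gas phase is 7.1 kcal/mol above the minimum at the reactant end of the path, with H9-O2 at 1.92 Å (bond order 0.06), H9-C9 at 1.12 Å (0.85).

Now we follow H9 on its way from C9 to O2. Where on that way does the transition state lie? The transition state lies at 37% of the stretch of the path in which the bonds change. How far have the bond changes around H9 and C4 come there? Judged by how far the bond changes have come at the transition state, 46% on average (under 40% early, over 60% late), the transition state is central; the per cent of the stretch says where it lies on the way, which is another measure. How high is the barrier for carrying H9 over to O2? The climb comes out as a 21.3 kcal/mol barrier in electronic energy above the minimum at the reactant end of the path at B3LYP-D3(BJ)/def2-SVP in the gas phase. Beside it stands a 20.7 kcal/mol barrier in electronic energy above the minimum at the reactant end of the path at ωB97M-V/def2-TZVP//B3LYP-D3(BJ)/def2-SVP in the gas phase. The path has a single stage.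

We look at H9-O2 and H9-C9 once more: at 97% of the stretch of the path in which the bonds change the electronic energy at B3LYP-D3(BJ)/def2-SVP in the gas phase is 1.2 kcal/mol below the minimum at the reactant end of the path, with H9-O2 at 0.99 Å (bond order 0.81), H9-C9 at 2.11 Å (0.05). The point at 97% of that stretch is not the path's end: its energy stands 18.3 kcal/mol above the minimum at the product end of the path. The calculation gives a reaction energy of -19.5 kcal/mol in electronic energy between the minima at the two ends of the path at B3LYP-D3(BJ)/def2-SVP in the gas phase.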